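I start with the ring of atoms in which the bonds change, and for that I need the step as drawn: `C=[C:2]([CH:3]=O)[C:8]1=[C:4]([OH:1])C1>>C=[C:2]=[C:8]1C[C:4]1=[O:1].O=[CH2:3]`. At the saddle point the reacting atoms form a ring of six atoms: C3, H1, O1, C4, C8 and C2. I walk round it. H1 is bonded to O1 in the reactant, and C3 is the formyl carbon on C2. So C3-H1 forms, O1-H1 breaks and C2-C3 breaks. C4-O1 rises to a double bond, C4-C8 drops to a single bond and C8-C2 rises to a double bond. The three-membered ring is there on both sides of the arrow. The products are `C=C=C1CC1=O` and `C=O`.

Now my questions. How high is this saddle point? What energy lies between the two ends of the path? And how far do those numbers differ from level to level?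

I fix the structures now. The saddle point and the minima on both sides were optimised at B3LYP-D3(BJ)/def2-SVP, and every other level here is a single point on those geometries. The level is B3LYP-D3(BJ)/def2-SVP in the gas phase and the energies are given in electronic energy, unless something else is named; a barrier is counted from the minimum at the reactant end of the path. The calculation gives an 83.6 kcal/mol barrier in electronic energy above the minimum at the reactant end of the path at B3LYP-D3(BJ)/def2-SVP in the gas phase. The step carries a reaction energy of 33.7 kcal/mol in electronic energy between the minima at the two ends of the path at B3LYP-D3(BJ)/def2-SVP in the gas phase.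

Next I drop the dispersion term. This single point returns an 84.5 kcal/mol barrier in electronic energy above the minimum at the reactant end of the path at B3LYP/def2-SVP//B3LYP-D3(BJ)/def2-SVP in the gas phase. Beside it stands a reaction energy of 31.8 kcal/mol in electronic energy between the minima at the two ends of the path at B3LYP/def2-SVP//B3LYP-D3(BJ)/def2-SVP in the gas phase. At B3LYP-D3(BJ)/def2-SVP, in electronic energy, the D3(BJ) dispersion term moves the barrier, counted from the minimum at the reactant end of the path, by 1.0 kcal/mol, which counts as about the same.

I move on to the next single point. Here I read an 89.0 kcal/mol barrier in electronic energy above the minimum at the reactant end of the path at M06-2X/def2-TZVP//B3LYP-D3(BJ)/def2-SVP in the gas phase. The two ends of the step are separated by a reaction energy of 35.0 kcal/mol in electronic energy between the minima at the two ends of the path at M06-2X/def2-TZVP//B3LYP-D3(BJ)/def2-SVP in the gas phase. Set against B3LYP-D3(BJ)/def2-SVP, M06-2X/def2-TZVP//B3LYP-D3(BJ)/def2-SVP raises the barrier, counted from the minimum at the reactant end of the path, by 5.4 kcal/mol, both in electronic energy in the gas phase.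

I take the last single point. I write down an 87.8 kcal/mol barrier in electronic energy above the minimum at the reactant end of the path at ωB97M-V/def2-TZVP//B3LYP-D3(BJ)/def2-SVP in the gas phase. With it goes a reaction energy of 32.9 kcal/mol in electronic energy between the minima at the two ends of the path at ωB97M-V/def2-TZVP//B3LYP-D3(BJ)/def2-SVP in the gas phase. Set against B3LYP-D3(BJ)/def2-SVP, ωB97M-V/def2-TZVP//B3LYP-D3(BJ)/def2-SVP raises the barrier, counted from the minimum at the reactant end of the path, by 4.2 kcal/mol, both in electronic energy in the gas phase.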